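Both sides of this step keep the same six-membered ketone ring fused to a benzene ring, with its vinyl group, the methyl on the benzene ring and the carbamate on the ring nitrogen, and the metal keeps one hydride and its spectator ligands. Here is the step:

`[RhH2+:7]<-1<-2(<-[OH:6]C)(<-[CH2:8]=[CH:1]1OC(=O)N1c3cccc(c3C(=[O:4])C[C@H]1C=C)C)<-[P:5](CC[P:3]2(C)C)(C)C>>[RhH+:7]<-1(<-[OH:6]C)(<-[P:5](CC[P:3]1(C)C)(C)C)[C@H:1]([CH3:8])OC(=O)N1c2c(C(C[C@H]1C=C)=[O:4])c(C)ccc2`

An arrow in the drawing shows a ligand atom that lends electrons to the metal, and arrows from neighbouring carbons stand for one side-on hold. In the starting complex Rh7 carries bis(dimethylphosphino)ethane and methanol. Rh7 also carries H7 and the alkene of the carbamate, where C1 bears the carbamate oxygen and C8 is the terminal carbon. The change drawn is an insertion of an alkene into one rhodium-hydrogen bond of a cationic dihydride. The system is a cation with one charge, treated without a counterion. A neural network potential named OrbMol v2 supplied the energies and geometries. At the start the alkene is already lined up with the bond from Rh7 to H7. The earlier and later steps of the cycle were left out.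

The forecaster was given the drawing, the kind of step and a note on the starting form, and no number. It took the metal for an electron-poor cationic rhodium centre that held its hydride loosely, and it reasoned that the lined-up alkene needed little reorganisation. It sent H7 to the terminal carbon C8 in a four-centre shift while C1 slid toward rhodium, with the heteroatoms near C1 easing the positive character building there. It allowed that the carbon on the metal ended up crowded, but judged that the small methyls on phosphorus tolerated this. It then saw an open site after insertion, which the new methyl group could fill with an agostic contact, or toward which O4 could lean, softening the energy of the product. Counting a carbon-hydrogen bond and a metal-alkyl bond gained against the alkene hold and the metal-hydrogen bond lost, it called the step moderately downhill. With the alkene already aligned, it looked for an easy barrier and an early-to-middle saddle point, with Rh7-H7 stretched only modestly.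

OrbMol v2 approximates ωB97M-V/def2-TZVPD, and a small network trained at this level on like steps corrected the electronic energies. Zero-point energy is not part of the electronic energies, and a hydrogen moves in this step. The scale is gas-phase electronic energy, from the first minimum. The calculation gave a saddle point 3.8 kcal/mol above the start. One starting conformer stands behind the barrier. On the barrier the forecaster offered 7.0 kcal/mol, which is 3.2 kcal/mol too high. One arrangement of the ligands was computed. The second minimum sits 4.3 kcal/mol below the first. That leaves a return barrier of 8.1 kcal/mol. On end minus start the forecaster offered -9.0 kcal/mol, which is 4.7 kcal/mol too low.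

Now the bonds. C8-H7 forms while Rh7-H7 and Rh7-C8 turn into an agostic contact. Rh7-H7 goes from 1.58 Å through 1.63 Å at the saddle to 1.91 Å. For Rh7-H7 in the transition structure the forecast came to 1.70 Å, 0.07 Å too long. C8-H7 is 1.17 Å at the end, and the saddle-point length of C8-H7 is left out, as the method fixes it less well. Rh7-C8 runs from 2.26 Å at the start to 2.23 Å at the saddle point and to 2.35 Å at the end. At the end H7 and C8 are held by Rh7 in an agostic contact, which the drawing does not show. The new methyl group is C8 with H7 added, and C1 stays on Rh7 with its carbamate oxygen. C1-C8 is 1.37 Å at the start, 1.42 Å at the saddle and 1.49 Å at the end, and Rh7-C1 is 2.12 Å in the transition structure and 2.03 Å at the end. P5 and P3 are the phosphorus atoms of the chelate, joined by the ethane bridge. At the start Rh7-P5 is 2.37 Å, at the transition state 2.32 Å, at the end 2.23 Å, while at the start Rh7-P3 is 2.26 Å, at the transition state 2.32 Å, at the end 2.37 Å. H6 belongs to the methanol, and O4 is the ketone oxygen of the ring. H6···O4 comes to 1.9 Å at the transition state, against 2.0 Å at the start and 1.9 Å at the end.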